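For the step `c1ccccc1SCc1[nH]c2c(n1)c[c:6]([N+](=O)[O-])[cH:7][cH:3]2.F[C:5](F)F>>c1cccc(c1)SCc1nc2C=[C:6]([N+]([O-])=O)[C@@H:7]([CH:3]c2[nH]1)[C:5](F)(F)F`, how high is the barrier, and how long is C7-C5 at the saddle point?

What happens here is an addition of a small carbon radical to a carbon of a six-membered aromatic ring.

The forecaster had the structures, the changing bonds, the level and the medium before it, and it had no number of the calculation. In the substrate C7 bears hydrogen and is bonded to C3 and C6, and C6 bears the nitro group. The trifluoromethyl radical brings C5, and C7-C5 forms. In the drawn product C7 bears hydrogen and the trifluoromethyl group, and C3 carries the unpaired electron.

The forecaster pictured C7 turning tetrahedral and a delocalized radical spread over the remaining ring positions. It thought the radical very reactive toward arenes. It expected a clearly exothermic step, since a strong carbon-carbon sigma bond would be gained. The nitro group should slightly oppose attack by an electrophilic radical. The fused imidazole ring should push the other way by donating density, and the nitro group should delocalize the developing spin. These effects should largely cancel, which would leave a barrier like that of a simple arene. The forecaster reasoned that the larger share of the free energy barrier would come from joining two separated species into one. It reasoned that the entropy lost in that joining would be partly offset by new soft modes. The forecaster argued that an exothermic step should be early, with a transition state like the reactants. A forming C7-C5 bond should then be long, well beyond its final length.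

Gas-phase free energy (low modes treated after Grimme, at 298 K and 1 atm) is meant, counted from the isolated molecules. Behind coordinates and energies stands a neural network potential, OrbMol v2.

The calculation yields a barrier of 14.0 kcal/mol. The blind forecast of 12.5 kcal/mol for the barrier proved 1.5 kcal/mol too low. The overall step comes with a -11.7 kcal/mol reaction energy between the separated, relaxed molecules of both sides. The path began from one initial conformer.

Now the geometry. In the ring, the two bonds at C7 show a C7-C3 distance of 1.38 Å at the reactant end of the path and a C6-C7 distance of 1.40 Å in the path's first minimum. Next come a C7-C3 distance of 1.40 Å in the transition state and a C6-C7 distance of 1.42 Å at the saddle point. Then come a C7-C3 distance of 1.51 Å at the end of the path and a C6-C7 distance of 1.50 Å at the end of the path.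

The new bond shows C7-C5 measuring 1.54 Å at the path's end, against a C7-C5 distance of 2.24 Å in the transition state. The forecast of 2.25 Å for C7-C5 came out 0.01 Å too long. The potential approximates ωB97M-V with def2-TZVPD. A shift fitted to DFT on like steps raised the energy of the separated reactants by four tenths of a kcal/mol.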